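`CCO[C@]1(C)C[C@H:8]2[CH:7]=[N:6][C@:5]1(C)[N:3]=[N:4]2`

Two bonds have to break, C5-N3 and N4-C8, and no new bond forms between atoms that were separate. The remaining changes in `CCO[C@]1(C)C[C@H:8]2[CH:7]=[N:6][C@:5]1(C)[N:3]=[N:4]2>>CCO[C@]1(C)C[CH:8]=[CH:7][N:6]=[C:5]1C.[N:4]#[N:3]` lie in the bonds already present. C5-N6 rises to a double bond, C7-N6 drops to a single bond, and C8-C7 rises to a double bond. N3-N4, drawn as a double bond, ends as the triple bond of the departing nitrogen molecule.

What holds these atoms in place? In the reactant `CCO[C@]1(C)C[C@H:8]2[CH:7]=[N:6][C@:5]1(C)[N:3]=[N:4]2`, C5 and C8 are bridgeheads joined by three bridges of two atoms each. One bridge is N3 and N4, another is N6 and C7, and the third is a pair of carbons: a methylene group on C8, and on C5 a carbon bearing an ethoxy group and a methyl group. C5 carries a methyl group of its own. Once the nitrogen bridge is gone, the six-membered ring of `CCO[C@]1(C)C[CH:8]=[CH:7][N:6]=[C:5]1C` remains, made up of C5, N6, C7, C8 and those two carbons.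

How high is the saddle point for this loss of nitrogen? The saddle point and the minima on both sides were optimised at B3LYP-D3(BJ)/def2-SVP, and every other level here is a single point on those geometries. From here on, unless something else is named, an energy here is an electronic energy at B3LYP-D3(BJ)/def2-SVP in the gas phase, and a barrier is counted from the reactant at its lowest located minimum. The optimised saddle point gives a 6.2 kcal/mol barrier in electronic energy above the reactant at its lowest located minimum at B3LYP-D3(BJ)/def2-SVP in the gas phase. The whole step comes out with a reaction energy of -32.6 kcal/mol in electronic energy between the separate, relaxed molecules of the two sides at B3LYP-D3(BJ)/def2-SVP in the gas phase.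

What does M06-2X/6-311+G(d,p) give for the same structures? Its single points yield an 8.3 kcal/mol barrier in electronic energy above the reactant at its lowest located minimum at M06-2X/6-311+G(d,p)//B3LYP-D3(BJ)/def2-SVP in the gas phase. Set against B3LYP-D3(BJ)/def2-SVP, M06-2X/6-311+G(d,p)//B3LYP-D3(BJ)/def2-SVP raises the barrier, counted from the reactant at its lowest located minimum, by 2.1 kcal/mol, both in electronic energy in the gas phase. For the whole step, the same single points yield a reaction energy of -35.8 kcal/mol in electronic energy between the separate, relaxed molecules of the two sides at M06-2X/6-311+G(d,p)//B3LYP-D3(BJ)/def2-SVP in the gas phase.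

And what does PBE0-D3(BJ)/def2-SVP give, with its own single points on those structures? The saddle point now stands at a 9.5 kcal/mol barrier in electronic energy above the reactant at its lowest located minimum at PBE0-D3(BJ)/def2-SVP//B3LYP-D3(BJ)/def2-SVP in the gas phase. Set against B3LYP-D3(BJ)/def2-SVP, PBE0-D3(BJ)/def2-SVP//B3LYP-D3(BJ)/def2-SVP raises the barrier, counted from the reactant at its lowest located minimum, by 3.3 kcal/mol, both in electronic energy in the gas phase. The whole step comes out with a reaction energy of -24.7 kcal/mol in electronic energy between the separate, relaxed molecules of the two sides at PBE0-D3(BJ)/def2-SVP//B3LYP-D3(BJ)/def2-SVP in the gas phase.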